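A student asks: how high is the barrier for swinging the aryl ring of this molecule through the plane of its fused rings? Start with the drawing: `[CH3:9][c:8]1[c:7](-[n:3]2[n:5]c(c3[c:2]2[CH2:1]C(C)(C)CC3=O)C)[cH:6]ccc1`. N3 and N5 sit side by side in a five-membered aromatic ring, and that ring shares an edge with a six-membered ring holding a carbonyl group and a carbon with two methyl groups. The neural network potential OrbMol v2 supplied geometries and energies. The bond N3-C7 ties this fused system to a benzene ring and serves as the axis, and the start and the end carry the same bonds. The motion is a turn around the bond that joins two aromatic rings, through the plane. Next to the axis, N5 is bare, C2 belongs to a fused ring, C6 bears a hydrogen and C8 bears a methyl group. H1 belongs to the methylene group bonded to C2, H6 sits on C6, and H9 belongs to the methyl group on C8. The drawing leaves several questions open. Which atoms meet as the rings pass? How far does the ring turn? How near do the hydrogens come? Does the axis stretch on the way up, and does the angle at C7 open? Does the end lie level with the start? At the top of the barrier C2 faces C6 and N5 faces C8. The twist of one ring against the other moves from about 60° through 8° at the top of the barrier to about 70°. The torsion C2-N3-C7-C8 measures -170° at the top of the barrier. Where C2 passes C6, H1···H6 closes to 1.81 Å at the top of the barrier, and where N5 passes C8, N5···H9 closes to 2.49 Å at the top of the barrier. At the top of the barrier N3-C7 reads 1.44 Å; it is 1.42 Å in the starting form and 1.43 Å in the final form. In the starting form the angle N3-C7-C6 is 118°, at the top of the barrier 119°, in the final form 119°. The measure is gas-phase electronic energy, from the first minimum, where nothing else is named. From the starting form the molecule makes a climb of 9.3 kcal/mol in electronic energy to the saddle point, and the same step carries 11.1 kcal/mol as the free energy of activation at 298 K (low modes after Grimme). A single starting conformer lies behind the barrier. End minus start comes to 0.3 kcal/mol in electronic energy, and the two count as level. A second flat form, C2 beside C8, was left out. In free energy at 298 K, end minus start is 0.3 kcal/mol. The potential approximates ωB97M-V/def2-TZVPD.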